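Follow the step `c1ccc([C:5]#[N+:8][CH2-:1])cc1.Brc1ccc([C:7]#[CH:6])cc1>>Brc1ccc([C:7]2=[CH:6][C:5](c3ccccc3)=[N:8][CH2:1]2)cc1` from the reactant end of its path to the product end, and say where the transition state lies and how high the barrier is. At the reactant end stand the two molecules as drawn. The nitrile ylide `c1ccc([C:5]#[N+:8][CH2-:1])cc1` holds the row C5, N8, C1: C5 carries the phenyl ring and is joined to N8 by a triple bond, and N8 is joined by a single bond to C1, a methylene end. N8 bears the formal positive charge and C1 the formal negative charge. The alkyne `Brc1ccc([C:7]#[CH:6])cc1` has C6 and C7 joined by a triple bond; C6 carries one hydrogen, and C7 carries a phenyl ring with bromine in the para position. C5 and C6 are unbonded at this end, and so are C1 and C7.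

The step drawn here, read from left to right, is a 1,3-dipolar cycloaddition of a nitrile ylide to an alkyne.

The product `Brc1ccc([C:7]2=[CH:6][C:5](c3ccccc3)=[N:8][CH2:1]2)cc1` shows what has to change. Two bonds form, C5-C6 and C1-C7. The product holds a five-membered ring with one nitrogen atom in it. In that ring C5 keeps the phenyl ring and is joined to N8 by a double bond, C7 keeps the bromophenyl ring, and C1 is a methylene group between N8 and C7. C6-C7, drawn triple in the alkyne, is drawn double in the ring. The carbon with the hydrogen, C6, ends up bonded to the phenyl-bearing C5, and the aryl-bearing C7 to the methylene carbon C1.

From here on, barriers are counted from the complex of the two partners; unless something else is named they are given in electronic energy, in the gas phase, at B3LYP-D3(BJ)/def2-SVP. The bond orders are of Wiberg's kind, in the IAO basis.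

The atoms to look at on the way up are C5 and C6, and C1 and C7. How far apart do C5 and C6 stand on the climb, and C1 and C7? 25% into the stretch of the path in which the bonds change, the electronic energy at B3LYP-D3(BJ)/def2-SVP in the gas phase stands at 8.8 kcal/mol above the complex of the two partners; C5-C6 is 2.36 Å long (bond order 0.21), C1-C7 is 2.71 Å long (0.13).

Where does the transition state lie? The transition state comes at 28% of the stretch of the path in which the bonds change. How far have the bond changes come there? Judged by how far the bond changes have come at the transition state, 18% on average (under 40% early, over 60% late), the transition state is early; the per cent of the stretch says where it lies on the way, which is another measure. How high is the barrier? The calculation gives a barrier in electronic energy above the complex of the two partners at B3LYP-D3(BJ)/def2-SVP in the gas phase that comes to 8.9 kcal/mol. Beside it stands a barrier in electronic energy above the complex of the two partners at ωB97M-V/def2-TZVP//B3LYP-D3(BJ)/def2-SVP in the gas phase that comes to 11.8 kcal/mol.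

Along the path the bonds change in one stage. The bonds to read beyond the barrier are C5-C6 and C1-C7. 97% into the stretch of the path in which the bonds change, the electronic energy at B3LYP-D3(BJ)/def2-SVP in the gas phase stands at 63.1 kcal/mol below the complex of the two partners; C5-C6 is 1.61 Å long (bond order 1.02), C1-C7 is 1.61 Å long (0.95). At 97% of that stretch the path is not yet at its end: the energy there lies 26.5 kcal/mol above the minimum at the product end of the path. The step as drawn comes with a reaction energy in electronic energy between the minima at the two ends of the path at B3LYP-D3(BJ)/def2-SVP in the gas phase that comes to -89.6 kcal/mol.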